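In `[CH:7]#[N+:4][NH-:6].C[C:5](CO)=[CH2:9]>>C[C@:5]1(CO)[CH:7]=[N:4][NH:6][CH2:9]1` two bonds have to be made, C7-C5 and N6-C9, and two drawn multiple bonds have to give way, C7-N4 and C5-C9.

The step drawn here, read from left to right, is a 1,3-dipolar cycloaddition of a nitrile imine to an alkene.

What does the nitrile imine bring? The molecule `[CH:7]#[N+:4][NH-:6]` is an open chain of three heavy atoms, C7, N4 and N6. C7 bears one hydrogen and is joined to N4 by a triple bond. N4 carries a formal positive charge. N6, joined to N4 by a single bond, carries a formal negative charge and one hydrogen. Hydrogen is all that the chain bears, and its two ends are C7 and N6.

What does the alkene bring? In `[CH2:9]=[C:5](C)CO` the double bond joins C5 and C9. C9 is a methylene end with two hydrogens. C5 bears a methyl group and a hydroxymethyl group and has no hydrogen of its own. Both groups stay outside the bond changes as drawn.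

Which end meets which carbon? As drawn, C7 bonds to C5, the carbon with the two groups, and N6 bonds to C9, the methylene end. At the saddle point the reacting atoms form a ring of five atoms.

What happens to the old multiple bonds? C7-N4 drops to a double bond. C5-C9 drops to a single bond.

What is new in the product? The molecule `C[C@:5]1(CO)[CH:7]=[N:4][NH:6][CH2:9]1` is an uncharged five-membered ring of C5, C7, N4, N6 and C9. C5 now bears four carbon neighbours and is drawn as a stereocentre. C7 bears its hydrogen and C5, and N6 bears its hydrogen and C9.

B3LYP-D3(BJ)/def2-SVP for energies, geometries and harmonic frequencies alike, ideal gases at 298.15 K and 1 atm each; in this class two molecules meet at the saddle point, and barriers count from the separated molecules.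

Added here are the changes in zero-point energy and thermal enthalpy and the entropy term, which is minus the temperature times the change in entropy.

A correction of +13.1 kcal/mol leads from 6.9 kcal/mol in electronic energy to 20.0 kcal/mol in free energy.

By itself the entropy term is +12.3 kcal/mol: two molecules that moved freely are one unit at the saddle point, and that motion is now vibration.

Four in five of 176 counted reactions of the class show a correction from +12.5 kcal/mol to +14.3 kcal/mol, median +13.2 kcal/mol; here it lies inside that range.

Among these reactions a correction of +13.2 kcal/mol brought the electronic barrier to the one in free energy, within a margin of 1.1 kcal/mol, in at least four cases in five.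

Here: 20.1 kcal/mol by the sum, 20.0 kcal/mol by the calculation: 0.1 kcal/mol apart, inside the margin.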